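Bonds to make and break, by atom label, start from the reaction as drawn: `C/[N+:8]([CH2-:1])=[CH:4]\C#N.CO[C:9](C)=[CH2:7]>>CO[C@:9]1(C)[C@H:4](C#N)[N:8](C)[CH2:1][CH2:7]1`. The step drawn here, read from left to right, is a 1,3-dipolar cycloaddition of an azomethine ylide to an alkene. Two bonds form: C4-C9 and C1-C7. No bond breaks outright in the drawing; C9-C7 and C4-N8 each drop to a single bond.

Partners now. The ylide is a chain of three heavy atoms, C1, N8 and C4, with the nitrogen in the middle. N8 carries a methyl group and the formal positive charge. C1 is a bare methylene end with the formal negative charge, joined to N8 by a single bond as drawn. C4 is tied to N8 by the drawn double bond and bears one hydrogen and a cyano group. The ylide is neutral overall, its two formal charges cancelling.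

The alkene has two unlike ends. C7 is a terminal methylene with two hydrogens. C9 carries a methoxy group and a methyl group and has no hydrogen. So the substituted carbon of the ylide, C4, meets the substituted carbon of the alkene, C9, and the methylene C1 meets the methylene C7.

New in the product is a five-membered ring, a pyrrolidine, made of C9, C4, N8, C1 and C7, with the formal charges gone. C9 is now a quaternary carbon bearing the methoxy and methyl groups, C4 bears its hydrogen and cyano group on a ring carbon, and N8 is a tertiary amine nitrogen. C4 and C9 are stereocentres as drawn.

The geometries come from B3LYP-D3(BJ)/def2-SVP; the barriers, electronic energies in the gas phase, count from the separated molecules. This step's barrier reads 8.6 kcal/mol at M06-2X/def2-TZVP and 8.1 kcal/mol at ωB97M-V/def2-TZVP, a move by -0.5 kcal/mol. The 61 steps of its class computed alike show -0.3 kcal/mol in the median for that change, eight of ten between -0.7 kcal/mol and 0.0 kcal/mol: this step lies inside that span. Between M06-2X/def2-TZVP and ωB97M-V/def2-TZVP the class's median move is small, -0.3 kcal/mol: on a next step of this class computed alike it is the allowance that counts: 0.4 kcal/mol around the barrier at M06-2X/def2-TZVP with the median added, as in eight of ten or more of these steps. For this step too the sum came within the allowance: 8.3 kcal/mol, 0.2 kcal/mol from its barrier at ωB97M-V/def2-TZVP; with nothing added the two barriers lie 0.5 kcal/mol apart; this step is itself among the 61 steps counted.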